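`COC(OC)c1ccc[n:6][c:7]1[N:1]=[N+:9]=[N-:4]`

The bonds in question are N6-N4, C7-N1 and N9-N4, in `COC(OC)c1ccc[n:6][c:7]1[N:1]=[N+:9]=[N-:4]>>COC(OC)c1ccc[n:6]2[c:7]1[n:1][n:9][n:4]2`. One bond has to be made: N6-N4 closes, between the ring nitrogen N6 and the end nitrogen N4 of the azide group. None has to be broken outright. C7-N1 gains double-bond character, and N9-N4 stays in place while its bond order goes down. The carbon that bears the two methoxy groups stands on the ring atom next to C7, and none of its bonds is among these changes. The drawn product carries a five-membered ring of four nitrogens and one carbon, fused to the original six-membered ring.

The step drawn here, read from left to right, is an azide-tetrazole ring closure.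

The saddle point and the minima on both sides were optimised at B3LYP-D3(BJ)/def2-SVP, in gas phase. Every other level named below is a single point on those same geometries. Three things are open. How high is the barrier at each level? On which side of zero does the reaction energy lie at each level? And how far does each barrier lie from the one at the geometry's own level?

The barrier comes before the rest. Unless something else is named, an energy here is an electronic energy at B3LYP-D3(BJ)/def2-SVP in the gas phase, and a barrier is counted from the reactant at its lowest located minimum. The step from the azide to the saddle point carries a barrier in electronic energy above the reactant at its lowest located minimum at B3LYP-D3(BJ)/def2-SVP in the gas phase that comes to 20.3 kcal/mol.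

What do the single points give for the same saddle point? One of them returns a barrier in electronic energy above the reactant at its lowest located minimum at B3LYP/6-31G(d)//B3LYP-D3(BJ)/def2-SVP in the gas phase that comes to 18.1 kcal/mol. The next gives a barrier in electronic energy above the reactant at its lowest located minimum at B3LYP-D3(BJ)/def2-TZVP//B3LYP-D3(BJ)/def2-SVP in the gas phase that comes to 20.2 kcal/mol. A further single point yields a barrier in electronic energy above the reactant at its lowest located minimum at PBE0-D3(BJ)/def2-TZVP//B3LYP-D3(BJ)/def2-SVP in the gas phase that comes to 19.8 kcal/mol. Then the calculation arrives at a barrier in electronic energy above the reactant at its lowest located minimum at ωB97M-V/def2-TZVP//B3LYP-D3(BJ)/def2-SVP in the gas phase that comes to 19.9 kcal/mol. The remaining single point has a barrier in electronic energy above the reactant at its lowest located minimum at ωB97X-D/def2-SVP//B3LYP-D3(BJ)/def2-SVP in the gas phase that comes to 21.7 kcal/mol.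

Now the two ends of the step, the open azide and the closed ring. The geometry's own level gives a reaction energy of 0.7 kcal/mol in electronic energy between the separate, relaxed molecules of the two sides at B3LYP-D3(BJ)/def2-SVP in the gas phase. The single points, in the same sequence, start with a reaction energy of -2.2 kcal/mol in electronic energy between the separate, relaxed molecules of the two sides at B3LYP/6-31G(d)//B3LYP-D3(BJ)/def2-SVP in the gas phase. Next stands a reaction energy of 0.9 kcal/mol in electronic energy between the separate, relaxed molecules of the two sides at B3LYP-D3(BJ)/def2-TZVP//B3LYP-D3(BJ)/def2-SVP in the gas phase. Then comes a reaction energy of -4.8 kcal/mol in electronic energy between the separate, relaxed molecules of the two sides at PBE0-D3(BJ)/def2-TZVP//B3LYP-D3(BJ)/def2-SVP in the gas phase. After that the calculation has a reaction energy of -4.8 kcal/mol in electronic energy between the separate, relaxed molecules of the two sides at ωB97M-V/def2-TZVP//B3LYP-D3(BJ)/def2-SVP in the gas phase. The sequence closes with a reaction energy of -3.5 kcal/mol in electronic energy between the separate, relaxed molecules of the two sides at ωB97X-D/def2-SVP//B3LYP-D3(BJ)/def2-SVP in the gas phase.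

That leaves the distance of each barrier from the one on which the geometries rest, taken level by level in the same sequence. To begin with, going from B3LYP-D3(BJ)/def2-SVP to B3LYP/6-31G(d)//B3LYP-D3(BJ)/def2-SVP, in electronic energy in the gas phase, lowers the barrier, counted from the reactant at its lowest located minimum, by 2.2 kcal/mol. Next, going from B3LYP-D3(BJ)/def2-SVP to B3LYP-D3(BJ)/def2-TZVP//B3LYP-D3(BJ)/def2-SVP, in electronic energy in the gas phase, moves the barrier, counted from the reactant at its lowest located minimum, by 0.1 kcal/mol, which counts as about the same. For the third single point, going from B3LYP-D3(BJ)/def2-SVP to PBE0-D3(BJ)/def2-TZVP//B3LYP-D3(BJ)/def2-SVP, in electronic energy in the gas phase, moves the barrier, counted from the reactant at its lowest located minimum, by 0.5 kcal/mol, which counts as about the same. For the fourth, going from B3LYP-D3(BJ)/def2-SVP to ωB97M-V/def2-TZVP//B3LYP-D3(BJ)/def2-SVP, in electronic energy in the gas phase, moves the barrier, counted from the reactant at its lowest located minimum, by 0.4 kcal/mol, which counts as about the same. Finally, going from B3LYP-D3(BJ)/def2-SVP to ωB97X-D/def2-SVP//B3LYP-D3(BJ)/def2-SVP, in electronic energy in the gas phase, raises the barrier, counted from the reactant at its lowest located minimum, by 1.4 kcal/mol.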